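The question is which bonds change in the step `C/[CH:4]=[C:5](/[C:9](N)=N/N)[NH2:3]>>C[CH:4](/[C:9](N)=N/N)[C-:5]=[NH2+:3]`, and what its barrier comes to in two kinds of calculation among the steps of its class. The bond C9-C4 has to be made and the bond C9-C5 has to be broken, while C5-N3 and C5-C4 change their order: these four changes, three between carbon atoms and one between carbon and nitrogen, are the pattern of this step. A class means here the same pattern of bonds that form, break or change their order, between the same elements; its members are steps of two public data sets, computed anew.

The reactant is an open chain, neutral, with four carbon atoms and four nitrogen atoms and no ring. C4 and C5 are joined by a double bond. C4 bears a methyl group and one hydrogen. C5 bears an amino group, through N3, and the carbon C9. C9 bears an amino group of its own and a double bond to a nitrogen atom, which carries a further amino group. The change takes place at C4, C5 and C9, with N3 on C5 as the fourth reacting atom. C9 passes from C5 to the neighbouring C4 and takes its amino group and its nitrogen chain with it. C9-C4 forms and C9-C5 breaks. C5-N3 rises to a double bond, and C5-C4 drops to a single bond. At the saddle point three of the four labelled atoms, C4, C5 and C9, form a ring, and the bond C5-N3 lies outside it. In the product C4 bears the methyl group, its hydrogen, C5 and C9. C5 now bears a formal negative charge and has no hydrogen, and N3 bears a formal positive charge and two hydrogens. No hydrogen changes place in this step.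

Counted from the minimum at the reactant end of the path: electronic energies, gas phase, geometries from B3LYP-D3(BJ)/def2-SVP throughout. The barrier of this step: 67.6 kcal/mol at M06-2X/def2-TZVP; 67.5 kcal/mol at ωB97M-V/def2-TZVP; the move, -0.1 kcal/mol. Its class, 116 steps computed alike, has a median of -0.3 kcal/mol for that change, with eight of ten from -1.1 kcal/mol to +0.6 kcal/mol: this step lies inside that span. The class's median move, -0.3 kcal/mol, is small: what counts on a next step of this class computed alike is the allowance: the barrier at M06-2X/def2-TZVP with the median added came within 0.9 kcal/mol of the barrier at ωB97M-V/def2-TZVP in eight of ten or more of these steps. For this step the sum is 67.3 kcal/mol and the barrier at ωB97M-V/def2-TZVP 67.5 kcal/mol: 0.2 kcal/mol apart, within the allowance; without the median added the miss is 0.1 kcal/mol; this step is one of the 116 steps counted.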